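Which bonds change in the step `COC(=O)[C:5]1=[C:4](c2ccco2)[CH2:2][C:1](=[O:9])[CH2:3]1>>COC(=O)[C:5]([C:4](c1ccco1)=[CH2:2])=[CH2:3].[C-:1]#[O+:9]`, and how high is its barrier?

C2-C1 and C3-C1 have to break, and these two sigma bonds are the ones that hold the carbonyl carbon C1 in its ring. No bond forms between atoms that are apart in the reactant, so every other change in this step is a change of bond order between atoms that are already joined.

The reactant `COC(=O)[C:5]1=[C:4](c2ccco2)[CH2:2][C:1](=[O:9])[CH2:3]1` is a cyclic ketone with a five-membered ring, which runs C1, C2, C4, C5, C3 and back to C1. The ketone carbon C1 stands between the two methylene carbons C2 and C3, and these are joined in turn to C4 and C5, the two carbons of the ring double bond. C4 bears the furan ring, attached through the furan carbon next to the furan oxygen, and C5 bears the methyl ester group.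

Now count the bonds at each atom. With C2-C1 gone, C2 is left with its two hydrogens and C4, so C2-C4 rises to a double bond. With C3-C1 gone, C3 is left with its two hydrogens and C5, so C5-C3 rises to a double bond. C4 and C5 each take up a new double bond to a methylene end, so C4-C5 drops to a single bond. C1 and O9 leave as carbon monoxide, `[C-:1]#[O+:9]`: C1-O9 is drawn double in the ketone and triple in this small molecule, with a formal minus charge on C1 and a formal plus charge on O9.

One molecule thus gives two. The ring is gone, and the organic product `[CH2:3]=[C:5]([C:4](=[CH2:2])c1ccco1)C(=O)OC` is an open-chain diene with C2 and C3 as its methylene ends and with the furan ring and the ester group on its inner carbons C4 and C5.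

Each number in a solvent rests on single points at the gas-phase geometries, in electronic energy at B3LYP-D3(BJ)/def2-SVP, and is set against the gas phase; the barrier is counted from the minimum at the reactant end of the path; up to 0.5 kcal/mol counts as about the same.

The calculation gives this extrusion a barrier of 54.6 kcal/mol in the gas phase.

With the conductor-like model, acetonitrile raises the barrier by 2.2 kcal/mol; toluene raises it by 1.3 kcal/mol.

With SMD, acetonitrile raises the barrier by 4.1 kcal/mol; toluene raises it by 3.4 kcal/mol.

The two continuum models part most for toluene: SMD gives a barrier 2.1 kcal/mol higher than the conductor-like model.

By charge is meant the IAO charge.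

The labelled atoms are the carbonyl atoms C1 and O9, the methylene carbons C2 and C3, and the ring double-bond carbons C4 and C5; at them C2-C1 and C3-C1 break, C2-C4 and C5-C3 rise to double bonds, C4-C5 drops to a single bond, and C1-O9 is drawn double in the reactant and triple in the product.

The labelled atoms bear 0.42 e less charge, whatever its sign, at the transition state than at the reactant end of the path.

In every 100 steps computed alike whose labelled atoms bear over 0.10 e less charge, signs aside, at the transition state, acetonitrile in the conductor-like model lowers the barrier in 31, raises it in 33 and leaves it about the same in 36: this step belongs to the 33 with the higher barrier; in SMD acetonitrile raises this step's barrier.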